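`O=[S@@:9]1[CH2:2][CH:6]=[CH:1][C@H:8](Cc2ccccc2)[O:3]1>>O=[S:9]=[O:3].c1ccc(C/[CH:8]=[CH:1]\[CH:6]=[CH2:2])cc1`

`O=[N+]([O-])c1cccc([C@H:8]2[CH:1]=[CH:6][CH2:2][S@@:9](=O)[O:3]2)c1>>O=[N+]([O-])c1cccc(/[CH:8]=[CH:1]\[CH:6]=[CH2:2])c1.O=[S:9]=[O:3]`

The two reactions drawn here belong to one class: read from left to right, each is a retro-hetero-Diels-Alder loss of sulfur dioxide from a sultine to a diene.

The single change between the two structures sits on C8: the benzyl member carries a benzyl group there, the 3-nitrophenyl member a 3-nitrophenyl group. In the benzyl member a methylene carbon stands between C8 and the benzene ring. In the 3-nitrophenyl member the benzene ring is bonded straight to C8, and its nitro group stands at the third ring position, counted from the ring carbon on C8. Each sultine is a six-membered ring that runs S9, C2, C6, C1, C8, O3 and back to S9. S9 also carries a doubly bonded oxygen outside the ring, C2 is a methylene carbon, and C6 and C1 share the ring's double bond. Read from left to right, two bonds break, the same two in both members: C2-S9 and C8-O3. No new bond forms between atoms that were apart. C6-C1 drops to a single bond, while C2-C6, C1-C8 and O3-S9 each rise to a double bond. C8, the atom with the varied group, is one end of the breaking C8-O3 bond. The products are sulfur dioxide, made up of S9, O3 and the outer oxygen, and a diene with its double bonds at C2-C6 and C1-C8, a methylene end at C2 and the varied group on C8.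

Gaps of 1.0 kcal/mol or less are left uncalled; the level and the medium stay the same throughout: B3LYP-D3(BJ)/def2-SVP, in the gas phase; both members' barriers are counted from the reactant at its lowest located minimum; the geometries come from B3LYP-D3(BJ)/def2-SVP for both kinds of energy, the harmonic frequencies from the same level; a zero-point-corrected energy holds the electronic energy and the zero-point energy of the harmonic vibrations. Each member's transition state is the exo one; the endo paths are not compared here.

For the benzyl member the barrier in electronic energy is 25.9 kcal/mol, for the 3-nitrophenyl member it is 20.3 kcal/mol; the 3-nitrophenyl member's is the lower by 5.6 kcal/mol.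

The benzyl member comes to a barrier of 23.9 kcal/mol in the zero-point-corrected energy, the 3-nitrophenyl member to one of 18.6 kcal/mol, a gap of 5.3 kcal/mol with the 3-nitrophenyl member as the lower.

From electronic energy to the zero-point-corrected energy the benzyl member's barrier moves by -2.0 kcal/mol and the 3-nitrophenyl member's by -1.7 kcal/mol; the gap, the 3-nitrophenyl member's barrier less the benzyl member's, goes from -5.6 kcal/mol to -5.3 kcal/mol: a move of 0.3 kcal/mol.

For the 289 pairs counted in this class, which 249 reactions make up, the same change of the kind of energy moves a barrier by 1.7 kcal/mol in the median and a pair's gap by 0.1 kcal/mol, sizes without sign; eight of ten gaps move by 0.2 kcal/mol or less; among the 148 pairs with a called gap in electronic energy the order is the same in the zero-point-corrected energy for 146, the other way round for none and too close to call for 2; this pair is among those counted.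

For a further pair of this class, the gap in the zero-point-corrected energy is estimated as the gap in electronic energy, plus or minus 0.2 kcal/mol in eight cases of ten; against a gap's 0.1 kcal/mol, a barrier's own median move is 1.7 kcal/mol: twice as much or more; the 0.2 kcal/mol comes from the spread of the gaps' moves and says nothing of the error of the harmonic treatment.

Here the gap moves by 0.3 kcal/mol, which is beyond the allowance of 0.2 kcal/mol; the pair's order holds: the 3-nitrophenyl member has the lower barrier in electronic energy and in the zero-point-corrected energy.

How often such an estimate holds was counted on some computed cases of the class; for further cases it may hold less often.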